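`CC(=O)c1ccc([C:3]#[N+:5][N-:7]/[CH:1]=[CH:6]/C)cc1`

A: The bond to be made is C3-C6, and the drawing breaks none: `CC(=O)c1ccc([C:3]#[N+:5][N-:7]/[CH:1]=[CH:6]/C)cc1>>CC(=O)c1ccc([C:3]2=[N:5][N:7]=[CH:1][C@H:6]2C)cc1`.

B: One new bond, then. Read me the left-hand side of the drawing.

A: C3 carries the aryl ring, with its acetyl group in the para position, and is triply bonded to N5. N5 bears the formal plus charge and N7 the formal minus charge. N7 is joined to C1, and C1 is doubly bonded to C6. C6 carries the methyl group.

B: Now the right-hand side.

A: C3-N5 goes from a triple to a double bond, N7-C1 rises to a double bond, and C1-C6 drops to a single bond. N7-N5 is drawn single on both sides. The formal charges are gone. C6 is now a stereocentre, with one hydrogen and the methyl group on it. The acetyl group and the aryl ring are drawn alike on both sides.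

B: Then a ring closes.

A: The product carries a five-membered ring of three carbons and two nitrogens. In that ring C1 stands between N7 and C6, and C3 between N5 and C6. The step drawn here, read from left to right, is a 1,5-electrocyclisation of an N-vinyl nitrile imine.

B: Then to the calculation.

A: The level is B3LYP-D3(BJ)/def2-SVP in the gas phase, the energies are given in electronic energy and a barrier is counted from the minimum at the reactant end of the path, unless something else is named. By bond order is meant the Wiberg bond order in the IAO basis, by charge the IAO charge.

B: Which bond do we watch along the path?

A: We watch C3-C6: the point at 25% of the stretch of the path in which the bonds change has an electronic energy at B3LYP-D3(BJ)/def2-SVP in the gas phase of 17.8 kcal/mol above the minimum at the reactant end of the path, with 2.50 Å for C3-C6 (bond order 0.24).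

B: Where does the transition state lie?

A: The transition state comes at 33% of the stretch of the path in which the bonds change.

B: Early or late, going by the bond change?

A: Judged by how far the bond change has come at the transition state, 27% (under 40% early, over 60% late), the transition state is early; the per cent of the stretch says where it lies on the way, which is another measure.

B: How high is it?

A: The calculation gives an 18.2 kcal/mol barrier at B3LYP-D3(BJ)/def2-SVP in the gas phase, in electronic energy, above the minimum at the reactant end of the path. Beside it stands a 13.3 kcal/mol barrier at ωB97M-V/def2-TZVP//B3LYP-D3(BJ)/def2-SVP in the gas phase, in electronic energy, above the minimum at the reactant end of the path.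

B: Where on the stretch has C3-C6 made half of its change?

A: C3-C6 has made half of its change by 49% of the stretch of the path in which the bonds change. The path runs in one stage.

B: Stay with C3-C6.

A: For C3-C6, the point at 75% of the stretch of the path in which the bonds change has an electronic energy at B3LYP-D3(BJ)/def2-SVP in the gas phase of 2.1 kcal/mol above the minimum at the reactant end of the path, with 1.89 Å for C3-C6 (bond order 0.81). At 75% of that stretch the path is not yet at its end: the energy there lies 37.8 kcal/mol above the minimum at the product end of the path. The step has a reaction energy of -35.7 kcal/mol at B3LYP-D3(BJ)/def2-SVP in the gas phase, in electronic energy, between the minima at the two ends of the path. With the geometries unchanged, a better level, ωB97M-V/def2-TZVP, gives this step a reaction energy of -49.4 kcal/mol.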